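Start with the groups that sit on and next to the reacting atoms in this reaction: `Fc1cccc([CH2:5]/[CH:4]=[CH:2]\[CH:7]=[CH2:3])c1>>Fc1cccc(/[CH:5]=[CH:4]/[CH:2]=[CH:7]\[CH3:3])c1`. As drawn, from left to right, this step is a [1,5]-sigmatropic hydrogen shift.

What do you see on the left? You see `[CH2:3]=[CH:7]/[CH:2]=[CH:4]\[CH2:5]c1cccc(F)c1`, a benzene ring that carries a fluorine atom and, meta to it, an open carbon chain. The chain has five carbons. Its inner end, C5, is a methylene carbon: it bears the fluorinated ring, C4 and two hydrogens, and one of those hydrogens is H5. Its outer end, C3, is a terminal methylene carbon, doubly bonded to C7. Between these two ends lies a diene: the double bonds C4-C2 and C7-C3, joined by the single bond C2-C7. And the C4-C2 double bond as drawn? It is cis, with C5 and C7 on the same side of it.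

Which bonds change? The H5-C5 bond breaks, and the H5-C3 bond forms. Along the chain, C5-C4 rises to a double bond, C4-C2 drops to a single bond, C2-C7 rises to a double bond, and C7-C3 drops to a single bond. The ring and its fluorine atom are drawn alike on both sides.

What is new on the right, in `[CH3:3]/[CH:7]=[CH:2]\[CH:4]=[CH:5]\c1cccc(F)c1`? C3 is now a methyl carbon, and C5 now bears the ring, one hydrogen and a double bond to C4. The C5-C4 double bond is trans, and the C2-C7 double bond is cis.

Barriers from the reactant at its lowest located minimum, in electronic energy, in the gas phase, on geometries optimised at B3LYP-D3(BJ)/def2-SVP. At B3LYP/def2-SVP this step's barrier is 32.0 kcal/mol, at B3LYP-D3(BJ)/def2-SVP 31.1 kcal/mol: a move by -0.9 kcal/mol. Eight of ten of the 502 steps of its class computed alike show a move between -2.9 kcal/mol and +0.6 kcal/mol, with a median of -1.2 kcal/mol: this step lies inside that span. What to allow for on a next step of this class computed alike: 1.8 kcal/mol around the barrier at B3LYP/def2-SVP with the class's median added, as in eight of ten or more of these steps. For this step too the sum came within the allowance: 30.8 kcal/mol, 0.3 kcal/mol from its barrier at B3LYP-D3(BJ)/def2-SVP.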